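`C/[CH:5]=[CH:9]/[CH:1]=[CH2:7].C[C:2](C=O)=[CH2:8]`

The question is what exchanging the methyl group on C5 of the diene for a methylthio group does to this cycloaddition. The methyl member is drawn as `C/[CH:5]=[CH:9]/[CH:1]=[CH2:7].C[C:2](C=O)=[CH2:8]>>C[C@@H:5]1[CH:9]=[CH:1][CH2:7][CH2:8][C@@:2]1(C)C=O`, and the methylthio member differs in its diene alone, `CS/[CH:5]=[CH:9]/[CH:1]=[CH2:7]`. On the dienophile `[CH2:8]=[C:2](C)C=O`, C2 carries a methyl group and the formyl group, and C8 is a methylene end. C7-C8 and C5-C2 form, so a ring of six carbons closes, and C1-C9 rises to a double bond, while C5-C9, C1-C7 and C2-C8 drop to single bonds. The varied group sits directly on C5, an atom that takes up a new bond, and that bond runs to the substituted carbon C2.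

The forecaster reasoned that a methyl group would nudge the occupied orbital of the diene upward slightly. The forecaster expected the sulfur lone pair of the methylthio group to conjugate with the diene and to raise that orbital considerably. That should make the transition state easier to reach. The methylthio group should also meet the methyl group on C2, and that contact should cost something. The forecaster concluded that the electronic gain would outweigh this cost and that the methylthio member would have the lower barrier. The forecaster guessed a size for that gap too.

The level is ωB97M-V/def2-TZVP//B3LYP-D3(BJ)/def2-SVP in the gas phase, the energies are given in electronic energy and a barrier is counted from the separated molecules, unless something else is named. The blind forecast that the methylthio member would have the lower barrier holds: the barrier in electronic energy above the separated molecules at ωB97M-V/def2-TZVP//B3LYP-D3(BJ)/def2-SVP in the gas phase for the methylthio member, 16.7 kcal/mol, is lower than that for the methyl member, 19.9 kcal/mol. On the size of the gap, the blind forecast of 3.0 kcal/mol for the gap by which the methylthio member would lie below the other, both barriers taken in electronic energy above the separated molecules at ωB97M-V/def2-TZVP//B3LYP-D3(BJ)/def2-SVP in the gas phase, came out 0.2 kcal/mol too small, which counts as a hit. In the calculation, the barrier in electronic energy above the separated molecules at ωB97M-V/def2-TZVP//B3LYP-D3(BJ)/def2-SVP in the gas phase of the methylthio member lies 3.2 kcal/mol below that of the methyl member.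

Next come the two transition states. By bond order is meant the Wiberg bond order in the IAO basis, by charge the IAO charge, at B3LYP-D3(BJ)/def2-SVP. The methyl member's transition state is exo and has the formyl group s-cis to the C2-C8 double bond, its reacting atoms forming a ring of six atoms, and the methylthio member's transition state is exo and has the formyl group s-cis, with a ring of six atoms as well. The group was changed on C5. The bond to ask about next is C5-C2, and then C7-C8. At the transition state of the methyl member, C5-C2 is less advanced than C7-C8, and at the transition state of the methylthio member, C5-C2 is less advanced than C7-C8. The two members are about the same in the share of its change in bond order that C7-C8 has made, the share of its change in bond order that C5-C2 has made, the charge on C7, the charge on C8 and the charge on C2, all at the transition state. At C5 itself, the atom that bears the changed group, the charge on C5 at the transition state of the methylthio member, -0.23 e, is more negative than that at the transition state of the methyl member, -0.09 e. Along the path as a whole, the transition state is early in both members. For the end of the step, the reaction energy in electronic energy between the separate, relaxed molecules of the two sides at ωB97M-V/def2-TZVP//B3LYP-D3(BJ)/def2-SVP in the gas phase for the methyl member, -40.6 kcal/mol, and that for the methylthio member, -40.7 kcal/mol, are about the same. Last, a second pair of barriers: the barrier in electronic energy above the separated molecules at B3LYP-D3(BJ)/def2-SVP in the gas phase for the methylthio member, 7.7 kcal/mol, is lower than that for the methyl member, 12.2 kcal/mol.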